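Begin at the reactant end of the path, with the ylide `CC[S+]([CH-]c1ccco1)CC`, where every bond is still as drawn. The step you are going to follow, with labels on the reacting atoms, is `CC[S+:8]([CH2:9][CH3:2])[CH-:3]c1ccco1>>[CH2:2]=[CH2:9].CC[S:8][CH2:3]c1ccco1`.

Read the left side with me. S8 carries the formal positive charge and three carbon groups: a plain ethyl group, a second ethyl group made up of C9 and C2, and C3, which carries the formal negative charge and the furan ring. H2 is one of the hydrogens on C2. Now trace a chain of five atoms: C3 is joined to S8, S8 to C9, C9 to C2, and C2 to H2. So H2 and C3 stand at the two ends of that chain.

What has to change? Compare the two sides of the arrow. H2-C3 forms, H2-C2 breaks, and C9-S8 breaks: one bond forms and two break. C2-C9 rises to a double bond. So the right side holds two neutral molecules, the alkene `[CH2:2]=[CH2:9]` and the sulfide `CC[S:8][CH2:3]c1ccco1`. S8 stays bonded to C3 and to the other ethyl group, and C3 now carries the former H2.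

As drawn, from left to right, this step is an alpha',beta elimination of a free sulfonium ylide over five centres, the ylide carbon taking the beta hydrogen, giving an alkene and a sulfide.

You now have the atoms to watch, so let me fix the terms for everything that comes. Unless the sentence names something else, read every energy as electronic energy at B3LYP-D3(BJ)/def2-SVP in the gas phase and every barrier as measured from the minimum at the reactant end of the path. Bond orders are Wiberg bond orders in the IAO basis.

Now walk along the path with me. Where does the transition state lie? The transition state is reached at 59% of the stretch of the path in which the bonds change. Keep your eye on H2 and on C9-S8 there: the point at 59% of the stretch of the path in which the bonds change has an electronic energy at B3LYP-D3(BJ)/def2-SVP in the gas phase of 11.7 kcal/mol above the minimum at the reactant end of the path, with 1.64 Å for H2-C3 (bond order 0.27), 1.23 Å for H2-C2 (0.65), 2.46 Å for C9-S8 (0.36).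

How high is that climb? The calculation gives a barrier that comes to 11.7 kcal/mol in electronic energy above the minimum at the reactant end of the path at B3LYP-D3(BJ)/def2-SVP in the gas phase. Beside it stands a barrier that comes to 21.8 kcal/mol in electronic energy above the minimum at the reactant end of the path at ωB97M-V/def2-TZVP//B3LYP-D3(BJ)/def2-SVP in the gas phase.

How far have the bond changes come at the transition state? Judged by how far the bond changes have come at the transition state, 39% on average (under 40% early, over 60% late), the transition state is early; the per cent of the stretch says where it lies on the way, which is another measure.

Next, take the two bonds to H2. Do H2-C2 and H2-C3 change one after the other, or as a pair? Along the path H2-C2 and H2-C3 change together.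

And what about C9-S8, set beside H2-C3 at the transition state? At the transition state, C9-S8 is further along than H2-C3.

Where along the stretch does C9-S8 reach the midpoint of its change? C9-S8 has made half of its change by 53% of the stretch of the path in which the bonds change.

Now look again at H2 and at C9-S8: the point at 100% of the stretch of the path in which the bonds change has an electronic energy at B3LYP-D3(BJ)/def2-SVP in the gas phase of 16.3 kcal/mol below the minimum at the reactant end of the path, with 1.11 Å for H2-C3 (bond order 0.89), 2.10 Å for H2-C2 (0.04), 2.79 Å for C9-S8 (0.07).

At 100% of that stretch the path is not yet at its end: the energy there lies 8.6 kcal/mol above the minimum at the product end of the path. For this step you get a reaction energy that comes to -24.9 kcal/mol in electronic energy between the minima at the two ends of the path at B3LYP-D3(BJ)/def2-SVP in the gas phase.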